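Let us begin with what the forecaster could see, and what it could not. It had the structures, the bonds that change, the level and the medium, and it had no number of the calculation. We write the step on the board as drawn: `CS[C:4]([O:7][CH2:5][C:6](C(C)=O)=[CH2:9])=[S:8]>>CS[C:4](=[O:7])[S:8][CH2:9][C:6](C(C)=O)=[CH2:5]`.

The step drawn here, read from left to right, is a concerted [3,3] rearrangement of an O-allylic thiono compound to the S-allylic thiolo compound.

Reading the left side along the chain, C4 carries the methylthio group, a double bond to S8 and a single bond to O7. O7 is bonded to C5, C5 is bonded to C6, and C6 carries the acetyl group and a double bond to C9. Going to the right side, S8-C9 forms and O7-C5 breaks. C4-O7 rises to a double bond and S8-C4 drops to a single bond. C5-C6 rises to a double bond and C6-C9 drops to a single bond. The reacting atoms form a ring of six atoms at the transition state, and they lie roughly as in the boat form of cyclohexane.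

Now we follow the forecaster's line of thought. The forecaster reasoned that a carbon-oxygen double bond would replace a carbon-sulfur double bond, and that a carbon-sulfur single bond would replace an allylic carbon-oxygen single bond, which it mistook for the weaker of the two, though a carbon-oxygen single bond is normally the stronger. The forecaster concluded that the step should be clearly exothermic. The transition state should then sit on the reactant side. The breaking bond should be only modestly stretched, and the forming bond should still be long. The forecaster pictured the sulfur-carbon distance as notably longer than the carbon-oxygen distance because of the large sulfur atom and a new bond that would only be beginning. For the height of the pass, the forecaster argued that a boat would suffer eclipsing along the O7-C5 and S8-C9 edges. The forecaster reasoned that the acetyl and methylthio groups would also come into closer contact than in a chair. The forecaster concluded that a boat barrier should stand above a chair barrier by that cost.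

We go to the calculation now, and we start with the energies. Here the level is ωB97M-V/def2-TZVP//B3LYP-D3(BJ)/def2-SVP in the gas phase and the energies are given in electronic energy, unless something else is named; a barrier is counted from the reactant at its lowest located minimum. Between the two sides of the step we have a reaction energy in electronic energy between the separate, relaxed molecules of the two sides at ωB97M-V/def2-TZVP//B3LYP-D3(BJ)/def2-SVP in the gas phase that comes to -16.8 kcal/mol.

How high is the pass? The calculation arrives at a 26.8 kcal/mol barrier in electronic energy above the reactant at its lowest located minimum at ωB97M-V/def2-TZVP//B3LYP-D3(BJ)/def2-SVP in the gas phase. The blind forecast of 30.0 kcal/mol for the barrier in electronic energy above the reactant at its lowest located minimum at ωB97M-V/def2-TZVP//B3LYP-D3(BJ)/def2-SVP in the gas phase was 3.2 kcal/mol too high.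

We take the forming bond next. The path ends with S8-C9 measuring 1.84 Å at the product end of the path, and the optimised transition state has S8-C9 measuring 2.43 Å at the transition state. The forecast of 2.55 Å for S8-C9 was 0.12 Å too long, which counts as a hit.

The breaking bond comes now. The path starts with O7-C5 measuring 1.45 Å at the reactant end of the path, and the same saddle structure has O7-C5 measuring 1.82 Å at the transition state. The forecast of 2.05 Å for O7-C5 was 0.23 Å too long.

Before we ask how far the bonds have come, we fix the measure: charges are IAO charges and bond orders are Wiberg bond orders in the IAO basis, at B3LYP-D3(BJ)/def2-SVP. The sulfur starts with a charge of -0.19 e on S8 at the reactant end of the path and arrives at a charge of -0.12 e on S8 at the transition state. The oxygen starts with a charge of -0.30 e on O7 at the reactant end of the path and arrives at a charge of -0.37 e on O7 at the transition state.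

Around the ring, the computed structure carries a bond order of 1.41 for C4-O7 and a bond order of 1.30 for C5-C6, then a bond order of 1.36 for S8-C4 and a bond order of 1.41 for C6-C9. The two bonds drawn as made and broken carry a bond order of 0.41 for S8-C9 and a bond order of 0.48 for O7-C5. S8-C9 stands at 42% of its change in bond order, and O7-C5 stands at 47% of its change in bond order. O7-C5 and S8-C9 are about equally far along at the transition state.

How many stages does the path have? Along the path the bonds change in one stage.

Where on the path does the saddle point stand? On average the two forming and breaking bonds stand at 45% of their change in bond order at the transition state. The blind forecast that the transition state would be early does not hold: this is a central transition state.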